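Take the groups on the reacting atoms as you can read them off the drawing: `COc1cccc(/[N:8]=[CH:9]/[CH:7]=[CH:4]\[O:5][C:2](C)=O)c1>>COc1cccc([N:8](/[CH:9]=[CH:7]\[CH:4]=[O:5])[C:2](C)=O)c1`. As drawn, from left to right, this step is a 1,5-shift of an acyl group from oxygen to nitrogen.

What is the molecule on the left? It is an imine whose nitrogen, N8, carries an aryl ring with a methoxy group meta to that nitrogen. N8 is double-bonded to C9, a carbon with one hydrogen. C9 is joined to C7, C7 is double-bonded to C4, and C4 carries O5; C7 and C4 each have one hydrogen. Across the C7-C4 double bond, C9 and O5 are drawn on the same side. O5 is the ester oxygen of an acetate: it is bonded to C2, the carbonyl carbon, and C2 bears a methyl group and a carbonyl oxygen.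

And the molecule on the right? It is an amide with an aldehyde at the far end of its chain. N8 has three carbon partners: the aryl ring, C9 and C2. O5 is the aldehyde oxygen on C4. Across the double bond between C9 and C7, N8 and C4 are drawn on the same side.

Which bonds differ between the two drawings? N8-C2 forms and O5-C2 breaks: C2 passes from O5 to N8. Along the five-atom chain from N8 to O5, N8-C9 drops to a single bond, C9-C7 rises to a double bond, C7-C4 drops to a single bond, and C4-O5 rises to a double bond.

Electronic energies in the gas phase are used throughout; by reaction energy is meant the difference between the reactant and the product, each at its lowest located minimum; only the level of the energy changes: the geometries are those of B3LYP-D3(BJ)/def2-SVP. The reaction energy of this step is 2.7 kcal/mol at B3LYP/def2-SVP, -2.6 kcal/mol at B3LYP-D3(BJ)/def2-SVP: the reaction energy shifts by -5.3 kcal/mol; the reaction energy's sign turns between the two levels. Among the 156 steps counted for this class, shifts run from -5.6 kcal/mol to -1.0 kcal/mol in eight cases of ten, with a median of -2.9 kcal/mol; this step is among those counted and lies inside that span. On a further step of the class, the class's rule gives its reaction energy at B3LYP-D3(BJ)/def2-SVP as the one at B3LYP/def2-SVP less 2.9 kcal/mol; the margin is 2.7 kcal/mol (how far the span above reaches from its median); that margin is on the change of level alone. Applied to this step, the rule turns 2.7 kcal/mol into -0.2 kcal/mol (less 2.9 kcal/mol); the value computed at B3LYP-D3(BJ)/def2-SVP is -2.6 kcal/mol, a gap of 2.4 kcal/mol, inside the margin.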